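The methoxy member: `CC/[CH:2]=[N+:1](/C)[CH2-:7].CO[C:5]#[CH:9]>>CC[C@@H:2]1[N:1](C)[CH2:7][C:5](OC)=[CH:9]1`. The 3-pyridyl member: `CC/[CH:2]=[N+:1](/C)[CH2-:7].c1cncc([C:5]#[CH:9])c1>>CC[C@@H:2]1[N:1](C)[CH2:7][C:5](c2cccnc2)=[CH:9]1`. Taken from left to right as drawn, the one reaction is a 1,3-dipolar cycloaddition of an azomethine ylide to an alkyne and so is the other.

Both reactions have the same azomethine ylide on the left-hand side: N1 carries a methyl group and a positive charge, C2 carries an ethyl group and is joined to N1 by a double bond, and C7 is a methylene end with a negative charge, joined to N1 by a single bond. Beside it stands a terminal alkyne, with C5 triply bonded to C9 and a hydrogen on C9. The right-hand side of each reaction is one neutral molecule with a five-membered ring of N1, C2, C9, C5 and C7. That molecule has two bonds that the left-hand side lacks: C2-C9 and C7-C5. C2-N1 drops to a single bond, and C9-C5 is a double bond on the right-hand side. No pair of bonded atoms comes apart. The one group changed is the group on C5: a methoxy group, bound through its oxygen, in the methoxy member, and a 3-pyridyl group, bound through a ring carbon, in the 3-pyridyl member. On both sides of each reaction it sits on C5 itself, one of the atoms whose bonds change.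

The four reaction energies are electronic energies, computed for the gas phase; at neither level is a structure relaxed again: reactants and products stand as optimised at B3LYP-D3(BJ)/def2-SVP; a reaction energy is, for both members, the difference between the separate, relaxed molecules of the two sides, left-hand side subtracted from right-hand side; which member has the lower, that is the more negative, reaction energy is said only for differences above 1.0 kcal/mol. Taken at M06-2X/def2-TZVP, the reaction energy is -91.2 kcal/mol in the methoxy member's case and -81.5 kcal/mol in the 3-pyridyl member's: the methoxy member is lower in reaction energy by 9.7 kcal/mol. The reaction energies at ωB97M-V/def2-TZVP are -96.5 kcal/mol (the methoxy member) and -86.6 kcal/mol (the 3-pyridyl member); the difference comes to 9.9 kcal/mol, and the lower value belongs to the methoxy member. The 3-pyridyl member's reaction energy less the methoxy member's equals the energy of an exchange on paper, in which the 3-pyridyl member's reaction runs forwards and the methoxy member's backwards. From M06-2X/def2-TZVP to ωB97M-V/def2-TZVP, -5.3 kcal/mol is the shift of the methoxy member's reaction energy and -5.1 kcal/mol that of the 3-pyridyl member's; the difference was +9.7 kcal/mol and becomes +9.9 kcal/mol: a change of 0.2 kcal/mol. For 545 pairs from 374 reactions of the class, the median sizes are 5.4 kcal/mol for the shift of a reaction energy and 0.3 kcal/mol for the change of a difference; in eight pairs out of ten the change stays at 0.9 kcal/mol or less; 467 pairs can be ranked at M06-2X/def2-TZVP, and at ωB97M-V/def2-TZVP the ranking is unchanged in 461, reversed in none and lost, as too close, in 6; this pair was itself counted. In the case of one more pair from this class, the difference at ωB97M-V/def2-TZVP can be put equal to the one at M06-2X/def2-TZVP, a rule that is off by 0.9 kcal/mol or less eight times out of ten; the ranking is kept in 461 of 467 ranked pairs; single reaction energies are shifted at least twice as much, 5.4 kcal/mol against 0.3 kcal/mol in the median; the accuracy of either level is not what these counts test. The rule, applied to this pair, misses by 0.2 kcal/mol, within the 0.9 kcal/mol allowed; at M06-2X/def2-TZVP as at ωB97M-V/def2-TZVP, the lower reaction energy belongs to the methoxy member.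

How often such an estimate holds was counted on some computed cases of the class; for further cases it may hold less often.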